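The bonds to be made and broken carry their atom labels in the reaction as drawn, `CC(C(C)C)=[C:1]=[O:5].CO[C:2](C)=[C:8]=O>>CO[C@@:2]1(C)/[C:1](=C(/C)C(C)C)[O:5][C:8]1=O`. As drawn, from left to right, this step is a [2+2] cycloaddition of two ketenes to a 4-alkylidene beta-lactone (the diketene type). One molecule is `CC(=[C:1]=[O:5])C(C)C`: its cumulated unit runs from a carbon bearing a methyl group and an isopropyl group, through the central carbon C1, to the oxygen O5. The other molecule is `CO[C:2](C)=[C:8]=O`: its cumulated unit runs from C2, which bears a methoxy group and a methyl group, through the central carbon C8, to an oxygen that carries no label. Two bonds form. C2-C1 joins the substituted terminal carbon of the methoxy-bearing ketene to the central carbon of the isopropyl-bearing ketene. C8-O5 joins the central carbon of the methoxy-bearing ketene to the oxygen of the isopropyl-bearing ketene. C2-C8 drops to a single bond, and C1-O5 drops to a single bond. Neither of these two links is severed, and every atom of both molecules remains in the product, `CO[C@:2]1(C)[C:8](=O)[O:5]/[C:1]1=C(\C)C(C)C`. New in it is a four-membered ring of C2, C1, O5 and C8, a lactone with O5 as its ring oxygen. C2 is now a stereocentre with four single bonds, holding its methoxy and methyl groups. C1 bears an exocyclic double bond to the carbon with the methyl and isopropyl groups, and C8 bears the carbonyl oxygen of the lactone. On geometries from B3LYP-D3(BJ)/def2-SVP throughout: electronic energies in the gas phase, with barriers from the separated molecules. 13.2 kcal/mol at B3LYP-D3(BJ)/def2-SVP, 16.2 kcal/mol at B3LYP-D3(BJ)/def2-TZVP: this step's barrier moves by +3.0 kcal/mol between the two. That move has a median of +2.5 kcal/mol in its class (266 steps computed alike) and runs from +1.2 kcal/mol to +3.4 kcal/mol in eight of ten: this step lies inside that span. A next step of this class computed alike: its barrier at B3LYP-D3(BJ)/def2-SVP plus the class's median, give or take 1.3 kcal/mol, is what to expect at B3LYP-D3(BJ)/def2-TZVP: it held in eight of ten or more of these steps. Tried on this step: 15.7 kcal/mol expected, 16.2 kcal/mol found at B3LYP-D3(BJ)/def2-TZVP: off by 0.5 kcal/mol, inside the allowance.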